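`O=[C:1]=[C:8](Cl)Cl.CC(=O)N(C)C[C:4]#[CH:6]`

The bonds to be made join C1 and C8 of `O=[C:1]=[C:8](Cl)Cl` to C4 and C6 of `CC(=O)N(C)C[C:4]#[CH:6]`, and the drawing shows no bond that breaks. C1 is the carbonyl carbon, bearing the oxygen, and C8 carries both chlorine atoms. C4 is the alkyne carbon that bears the methylene group leading to the amide nitrogen, and C6 is the alkyne carbon that bears the hydrogen.

Two pairings are open, and each closes a ring. The substituted carbon to carbonyl carbon path is drawn `O=[C:1]=[C:8](Cl)Cl.CC(=O)N(C)C[C:4]#[CH:6]>>CC(=O)N(C)C[C:4]1=[CH:6][C:8](Cl)(Cl)[C:1]1=O`: C1-C4 forms, C8-C6 forms, and the product is `CC(=O)N(C)CC1=CC(Cl)(Cl)C1=O`. The unsubstituted carbon to carbonyl carbon path is drawn `O=[C:1]=[C:8](Cl)Cl.CC(=O)N(C)C[C:4]#[CH:6]>>CC(=O)N(C)C[C:4]1=[CH:6][C:1](=O)[C:8]1(Cl)Cl`: C1-C6 forms, C8-C4 forms, and the product is `CC(=O)N(C)CC1=CC(=O)C1(Cl)Cl`. Each product holds a four-membered ring.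

What the two paths share can be read from the drawings as well. On both, C8-C1 drops to a single bond. C4-C6, a triple bond in the alkyne, stands as a double bond in each ring. What differs is which alkyne carbon meets which carbon of the other molecule.

Throughout, bond orders are Wiberg bond orders in the IAO basis, at B3LYP-D3(BJ)/def2-SVP. Three questions stay open. How far has each new bond come at each transition state? How high is each barrier? And what goes with the barrier in this pair?

Which new bond has come further on the path that joins C1 to C4? The optimised structure has C8-C6 at 2.71 Å and C1-C4 at 1.62 Å at the transition state of the substituted carbon to carbonyl carbon path, and at the transition state of the substituted carbon to carbonyl carbon path, C8-C6 is less advanced than C1-C4. The two forming bonds have made 44% of their change in bond order on average at the transition state of the substituted carbon to carbonyl carbon path, with a synchronicity of 0.48 at the transition state of the substituted carbon to carbonyl carbon path.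

The same question goes to the path that joins C1 to C6. Here the computed structure has C8-C4 at 2.88 Å and C1-C6 at 1.86 Å at the transition state of the unsubstituted carbon to carbonyl carbon path, and C1-C6 is further along than C8-C4 at the transition state of the unsubstituted carbon to carbonyl carbon path. The two forming bonds have made 24% of their change in bond order on average at the transition state of the unsubstituted carbon to carbonyl carbon path, with a synchronicity of 0.29 at the transition state of the unsubstituted carbon to carbonyl carbon path.

With both structures described, the energies can enter. The setting, unless another is named: electronic energy, ωB97M-V/def2-TZVP//B3LYP-D3(BJ)/def2-SVP, the gas phase, with a barrier measured from the separated molecules. For the two paths the calculation finds that going from the substituted carbon to carbonyl carbon path to the unsubstituted carbon to carbonyl carbon path lowers the barrier in electronic energy above the separated molecules at ωB97M-V/def2-TZVP//B3LYP-D3(BJ)/def2-SVP in the gas phase by 5.7 kcal/mol, from 17.3 kcal/mol to 11.6 kcal/mol. With these barriers in hand, the unsubstituted carbon to carbonyl carbon path is favoured over the substituted carbon to carbonyl carbon path, of the paths computed. Beside this stands a second comparison of the same two paths, in which the barrier in electronic energy above the separated molecules at B3LYP-D3(BJ)/def2-SVP in the gas phase on the unsubstituted carbon to carbonyl carbon path, 5.5 kcal/mol, is lower than that on the substituted carbon to carbonyl carbon path, 8.2 kcal/mol.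

How do the two products compare with the starting molecules? The reaction energy in electronic energy between the separate, relaxed molecules of the two sides at ωB97M-V/def2-TZVP//B3LYP-D3(BJ)/def2-SVP in the gas phase on the unsubstituted carbon to carbonyl carbon path, -58.7 kcal/mol, is lower than that on the substituted carbon to carbonyl carbon path, -57.3 kcal/mol.

Where do the two transition states stand along their paths? The transition state of the substituted carbon to carbonyl carbon path is central, and the transition state of the unsubstituted carbon to carbonyl carbon path is early. And how evenly do the two new bonds develop at each? The synchronicity at the transition state of the unsubstituted carbon to carbonyl carbon path, 0.29, is smaller than that at the transition state of the substituted carbon to carbonyl carbon path, 0.48.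

Does the barrier go along with the progress of the forming bonds at the transition state?

In this pair the lower barrier in electronic energy above the separated molecules at ωB97M-V/def2-TZVP//B3LYP-D3(BJ)/def2-SVP in the gas phase goes with the smaller mean share of their change in bond order that the two forming bonds have made at the transition state.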